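"How far does the barrier of this step differ from one level of theory to another?" a student asks.

Let us go slowly and start with the drawing: `N#CC[C:5](CC#N)=[S+:1][O-:8].C[C:2]#[C:7]C=O>>C[C:2]1=[C:7](C=O)[C:5](CC#N)(CC#N)[S:1][O:8]1`. On the left, C5 carries two cyanomethyl groups and is double-bonded to S1. S1 bears the positive formal charge, and O8, bonded to it, bears the negative one. In the partner, C2 and C7 are joined by a triple bond; C2 carries a methyl group and C7 an aldehyde group. On the right, the formal charges are gone, and each of these groups stands on the same carbon as before.

As drawn, from left to right, this step is a 1,3-dipolar cycloaddition of a sulfine (a thiocarbonyl oxide) to an alkyne.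

C5-C7 is a new bond, and O8-C2 is a new bond. C5-S1 drops to a single bond, and C7-C2 drops to a double bond. At the saddle point, the reacting atoms form a ring of five atoms.

The saddle point and the minima on both sides were optimised at B3LYP-D3(BJ)/def2-SVP in the gas phase, and every other level here is a single point on those geometries. Three questions are open. How high is the barrier at the geometry's own level? What do the other two levels give for this saddle point? And what reaction energy belongs to each level?

One convention comes before any energy: the level is B3LYP-D3(BJ)/def2-SVP in the gas phase and the energies are given in electronic energy, unless something else is named; a barrier is counted from the separated molecules.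

Take the geometry's own level to begin with: the step has a barrier of 6.9 kcal/mol in electronic energy above the separated molecules at B3LYP-D3(BJ)/def2-SVP in the gas phase. The next level keeps the functional and changes the basis set, and for it the calculation finds a barrier of 6.6 kcal/mol in electronic energy above the separated molecules at B3LYP-D3(BJ)/6-31G(d)//B3LYP-D3(BJ)/def2-SVP in the gas phase. The third level keeps the basis set of the geometry's own level and changes the functional; there the step has a barrier of 13.2 kcal/mol in electronic energy above the separated molecules at ωB97X-D/def2-SVP//B3LYP-D3(BJ)/def2-SVP in the gas phase.

Now the reaction energies, in the same order of levels. The passage from the two separate molecules to the ring comes out with a reaction energy of -75.7 kcal/mol in electronic energy between the separate, relaxed molecules of the two sides at B3LYP-D3(BJ)/def2-SVP in the gas phase. Changing the basis set on those geometries yields a reaction energy of -74.4 kcal/mol in electronic energy between the separate, relaxed molecules of the two sides at B3LYP-D3(BJ)/6-31G(d)//B3LYP-D3(BJ)/def2-SVP in the gas phase. Changing the functional on the same geometries yields a reaction energy of -79.2 kcal/mol in electronic energy between the separate, relaxed molecules of the two sides at ωB97X-D/def2-SVP//B3LYP-D3(BJ)/def2-SVP in the gas phase.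

Return now to the barrier, and to your question of how far each of the other two levels stands from the geometry's own level. Taking the change of basis set to begin with, going from B3LYP-D3(BJ)/def2-SVP to B3LYP-D3(BJ)/6-31G(d)//B3LYP-D3(BJ)/def2-SVP, in electronic energy in the gas phase, moves the barrier, counted from the separated molecules, by 0.3 kcal/mol, which counts as about the same. Turning to the third level, going from B3LYP-D3(BJ)/def2-SVP to ωB97X-D/def2-SVP//B3LYP-D3(BJ)/def2-SVP, in electronic energy in the gas phase, raises the barrier, counted from the separated molecules, by 6.3 kcal/mol. Outside that comparison, ωB97M-V/def2-TZVP, which benchmarks usually find more accurate, gives this step a barrier of 18.3 kcal/mol and a reaction energy of -64.0 kcal/mol on the same geometries.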